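`c1coc(/[CH:2]=[CH:6]/[CH:3]=[CH2:7])c1.O=C/[CH:1]=[CH:9]/Cl`

Before any number is trusted, it pays to ask what the number belongs to. The ring in which the bonds change runs C1, C9, C2, C6, C3, C7, and at the saddle point these reacting atoms form a ring of six. The diene `[CH2:7]=[CH:3]/[CH:6]=[CH:2]/c1ccco1` carries a furyl group on C2 and ends in the methylene carbon C7. Its partner `O=C/[CH:1]=[CH:9]/Cl` has the aldehyde group on C1 and chlorine on C9. In the product `O=C[C@H:1]1[CH2:7][CH:3]=[CH:6][C@H:2](c2ccco2)[C@@H:9]1Cl` the bond C7-C1 forms and the bond C2-C9 forms. C3-C6 rises to a double bond. C7-C3 drops to a single bond, C6-C2 drops to a single bond, and C1-C9 drops to a single bond. The transition state is exo, with the diene s-cis.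

So much can be read from the drawings. How high is the barrier, and how much does the answer depend on the level that is asked? A convention has to be fixed before that question means anything: what follows is electronic energy at B3LYP-D3(BJ)/def2-SVP in the gas phase wherever nothing else is named, with each barrier counted from the separated molecules. The saddle point and the minima on both sides were optimised at this level, and every other level is a single point on those structures.

What does the geometry's own level say? The calculation finds a barrier of 13.1 kcal/mol in electronic energy above the separated molecules at B3LYP-D3(BJ)/def2-SVP in the gas phase. For the whole step it yields a -37.6 kcal/mol reaction energy in electronic energy between the separate, relaxed molecules of the two sides at B3LYP-D3(BJ)/def2-SVP in the gas phase.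

What remains of this when the same functional and basis set are used with the D3(BJ) term left off? Here the answer is a barrier of 25.7 kcal/mol in electronic energy above the separated molecules at B3LYP/def2-SVP//B3LYP-D3(BJ)/def2-SVP in the gas phase. Set against the starting level, going from B3LYP-D3(BJ)/def2-SVP to B3LYP/def2-SVP//B3LYP-D3(BJ)/def2-SVP, in electronic energy in the gas phase, raises the barrier, counted from the separated molecules, by 12.6 kcal/mol. The step as a whole comes out with a -25.9 kcal/mol reaction energy in electronic energy between the separate, relaxed molecules of the two sides at B3LYP/def2-SVP//B3LYP-D3(BJ)/def2-SVP in the gas phase.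

Next question: what does another functional give in the same basis set? The single points show a barrier of 11.2 kcal/mol in electronic energy above the separated molecules at PBE0-D3(BJ)/def2-SVP//B3LYP-D3(BJ)/def2-SVP in the gas phase. As a shift, going from B3LYP-D3(BJ)/def2-SVP to PBE0-D3(BJ)/def2-SVP//B3LYP-D3(BJ)/def2-SVP, in electronic energy in the gas phase, lowers the barrier, counted from the separated molecules, by 1.9 kcal/mol. Beside it stands a -47.6 kcal/mol reaction energy in electronic energy between the separate, relaxed molecules of the two sides at PBE0-D3(BJ)/def2-SVP//B3LYP-D3(BJ)/def2-SVP in the gas phase.

And that functional in the other basis set of the same family? Computed there is a barrier of 15.2 kcal/mol in electronic energy above the separated molecules at PBE0-D3(BJ)/def2-TZVP//B3LYP-D3(BJ)/def2-SVP in the gas phase. Against the geometry's own level, going from B3LYP-D3(BJ)/def2-SVP to PBE0-D3(BJ)/def2-TZVP//B3LYP-D3(BJ)/def2-SVP, in electronic energy in the gas phase, raises the barrier, counted from the separated molecules, by 2.0 kcal/mol. The two sides of the reaction are separated by a -39.5 kcal/mol reaction energy in electronic energy between the separate, relaxed molecules of the two sides at PBE0-D3(BJ)/def2-TZVP//B3LYP-D3(BJ)/def2-SVP in the gas phase.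

One level is still to be asked, with a functional and a basis set of its own. It returns a barrier of 19.2 kcal/mol in electronic energy above the separated molecules at ωB97X-D/6-311+G(d,p)//B3LYP-D3(BJ)/def2-SVP in the gas phase. The accompanying value for the step is a -41.4 kcal/mol reaction energy in electronic energy between the separate, relaxed molecules of the two sides at ωB97X-D/6-311+G(d,p)//B3LYP-D3(BJ)/def2-SVP in the gas phase. Counted once again from where the structures were found, going from B3LYP-D3(BJ)/def2-SVP to ωB97X-D/6-311+G(d,p)//B3LYP-D3(BJ)/def2-SVP, in electronic energy in the gas phase, raises the barrier, counted from the separated molecules, by 6.1 kcal/mol.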